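What does it take for an open chain of five atoms to close on itself? The step runs `CO/[C:3](=[N:5]\C)[N-:6][N+:1]#[C:9]C(F)F>>CO[c:3]1[n:5](C)[c:9](C(F)F)[n:1][n:6]1`. The step drawn here, read from left to right, is a ring closure of an N-imidoyl nitrile imine to a 4H-1,2,4-triazole. In the reactant, C9 carries the difluoromethyl group and a triple bond to N1, which bears a formal positive charge. N6 bears a formal negative charge and links N1 to C3. C3 holds the methoxy group and a double bond to N5, and N5 carries a methyl group. The one new bond is C9-N5, which joins the two ends of the chain. The product is a five-membered ring with three nitrogen atoms. Along the way N6-C3 gains double-bond character, C9-N1 drops from a triple to a double bond and C3-N5 drops to a single bond. How close are the two ends at the saddle point, and how far have the neighbouring bonds moved there? Does the change come in one stretch of the path or in separate stages? Does charge pass between the two ends? How high is the climb?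

The saddle point has a C9-N5 distance of 2.43 Å at the transition state, and the closed ring has a C9-N5 distance of 1.38 Å at the product end of the path. By bond order is meant the Wiberg bond order in the IAO basis, by charge the IAO charge, at B3LYP-D3(BJ)/def2-SVP. The same saddle point shows a C9-N5 bond order of 0.19 at the transition state, a C3-N5 bond order of 1.68 and a C9-N1 bond order of 2.13. On the other side of C3, the optimised structure has an N6-C3 bond order of 1.08. C9-N5 has covered 13% of the way to its product bond order, and the saddle point is early. Along the path the bonds change in one stage.

Now the charges on the two ends. They start out as N5 with a charge of -0.38 e at the reactant end of the path and C9 with a charge of -0.02 e. Next come N5 with a charge of -0.36 e at the transition state and C9 with a charge of 0.05 e.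

What remains is the height of the climb and the end of the path. Unless something else is named, an energy here is an electronic energy at ωB97M-V/def2-TZVP on geometries from B3LYP-D3(BJ)/def2-SVP in the gas phase and a barrier is counted from the minimum at the reactant end of the path. The calculation gives a 4.8 kcal/mol barrier at ωB97M-V/def2-TZVP//B3LYP-D3(BJ)/def2-SVP in the gas phase, in electronic energy, above the minimum at the reactant end of the path. With a continuum medium in place, going from the gas phase to the SMD (solvation model based on density) continuum model of acetonitrile at B3LYP-D3(BJ)/def2-SVP, in electronic energy, raises the barrier, counted from the reactant at its lowest located minimum, by 1.3 kcal/mol. The step closes with a reaction energy of -63.3 kcal/mol at ωB97M-V/def2-TZVP//B3LYP-D3(BJ)/def2-SVP in the gas phase, in electronic energy, between the minima at the two ends of the path.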